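At the reactant end of the path stands `Cc1cc(-c2ccoc2)c[c:3]([N:1]=[N+:6]=[N-:4])[n:5]1`, a pyridine ring whose nitrogen is N5. One carbon next to N5 carries a methyl group; the other, C3, carries an azide group. The two remaining ring hydrogens sit on the carbons on either side of the ring carbon opposite N5, and that carbon bears a furan ring, joined by a carbon-carbon bond. The azide group is a chain of three nitrogens: N1 is bonded to C3, N6 stands in the middle with a positive formal charge, and N4 at the far end has a negative formal charge. N4 has N6 as its sole neighbour, and N5 has its two ring carbons as neighbours. Along the chain, N5 and N4 are separated by three atoms, C3, N1 and N6, so a bond between them closes a ring of five atoms.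

The reaction as drawn is `Cc1cc(-c2ccoc2)c[c:3]([N:1]=[N+:6]=[N-:4])[n:5]1>>Cc1cc(-c2ccoc2)c[c:3]2[n:1][n:6][n:4][n:5]12`. As drawn, from left to right, this step is an azide-tetrazole ring closure. In the product, `Cc1cc(-c2ccoc2)c[c:3]2[n:1][n:6][n:4][n:5]12`, the five-membered ring holds four nitrogens and one carbon and shares C3 and N5 with the six-membered ring. The methyl group and the furan ring stand in the same places on both sides of the arrow, and the product as drawn carries zero formal charges. One bond forms, N5-N4.

What is open is the course of this closure along the path: how far apart N5 and N4 stand at given points, where the transition state lies, how far the new bond has come there, and how high the barrier is. The setting, unless another is named: electronic energy, B3LYP-D3(BJ)/def2-SVP, the gas phase, with a barrier measured from the minimum at the reactant end of the path. The bond orders are of Wiberg's kind, in the IAO basis and the charges are IAO charges.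

The bond to look at along the path is N5-N4, between the ring nitrogen and the terminal azide nitrogen. The point at 1% of the stretch of the path in which the bonds change has an electronic energy at B3LYP-D3(BJ)/def2-SVP in the gas phase of 13.4 kcal/mol above the minimum at the reactant end of the path, with 2.47 Å for N5-N4 (bond order 0.08). Where does the transition state lie? The transition state comes at 46% of the stretch of the path in which the bonds change. How far has the forming bond come there? Early or late is judged here by the bond order: the forming bond has come 35% of its way at the transition state (early under 40%, late over 60%), which makes it early; the place on the way, in per cent of the stretch, is a second measure. How high is the barrier? It comes out as a barrier of 19.5 kcal/mol in electronic energy above the minimum at the reactant end of the path at B3LYP-D3(BJ)/def2-SVP in the gas phase. Beside it stands a barrier of 19.4 kcal/mol in electronic energy above the minimum at the reactant end of the path at ωB97M-V/def2-TZVP//B3LYP-D3(BJ)/def2-SVP in the gas phase. At what place in the stretch has the new bond covered half of its change? N5-N4 is half changed at 60% of the stretch of the path in which the bonds change.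

Attention stays on N5-N4, the new bond of the five-membered ring. The point at 77% of the stretch of the path in which the bonds change has an electronic energy at B3LYP-D3(BJ)/def2-SVP in the gas phase of 13.7 kcal/mol above the minimum at the reactant end of the path, with 1.66 Å for N5-N4 (bond order 0.84). From the point at 77% of that stretch the energy has 14.5 kcal/mol yet to fall to the minimum at the product end of the path. The calculation gives a -0.8 kcal/mol reaction energy in electronic energy between the minima at the two ends of the path at B3LYP-D3(BJ)/def2-SVP in the gas phase.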